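A: Start with the drawn ring of `C[C:2]1(C)[C:1](=O)C[O:3][C:9]1=O`. C2 carries two methyl groups and is bonded to two carbonyl carbons, C1 and C9. C9 is also bonded to the ring oxygen O3, and a methylene group links O3 back to C1.

B: And what does the step do to that five-membered ring?

A: It comes apart into `C[C:2](C)=[C:9]=O` and `O=[C:1]1C[O:3]1`. C1-O3 forms, C2-C1 breaks, C9-O3 breaks, and C2-C9 rises to a double bond.

B: So two bonds break and one forms, all in the same step. O3 trades C9 for C1 as a partner, and the methylene carbon stays on O3 and C1, which gives a three-membered ring in `O=C1CO1`. What do we have for the saddle point?

A: At the saddle point the reacting atoms form a ring of four atoms: C1, C2, C9 and O3. That saddle point and the minima on both sides were optimised at B3LYP-D3(BJ)/def2-SVP. Every other level here is a single point on those geometries.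

B: Two questions, then. How high is the barrier at the geometry's own level, and how far does the number differ at the other levels?

A: Take them in turn. Unless something else is named, an energy here is an electronic energy at B3LYP-D3(BJ)/def2-SVP in the gas phase, and a barrier is counted from the minimum at the reactant end of the path. The calculation gives a barrier of 90.4 kcal/mol in electronic energy above the minimum at the reactant end of the path at B3LYP-D3(BJ)/def2-SVP in the gas phase. The same path carries a 59.8 kcal/mol reaction energy in electronic energy between the minima at the two ends of the path at B3LYP-D3(BJ)/def2-SVP in the gas phase.

B: And at M06-2X/def2-TZVP, on those same geometries?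

A: That single point yields a barrier of 88.3 kcal/mol in electronic energy above the minimum at the reactant end of the path at M06-2X/def2-TZVP//B3LYP-D3(BJ)/def2-SVP in the gas phase. For the reaction it has a 58.0 kcal/mol reaction energy in electronic energy between the minima at the two ends of the path at M06-2X/def2-TZVP//B3LYP-D3(BJ)/def2-SVP in the gas phase. Set against B3LYP-D3(BJ)/def2-SVP, M06-2X/def2-TZVP//B3LYP-D3(BJ)/def2-SVP lowers the barrier, counted from the minimum at the reactant end of the path, by 2.1 kcal/mol, both in electronic energy in the gas phase.

B: And the remaining level, on those same geometries?

A: This single point yields a barrier of 89.9 kcal/mol in electronic energy above the minimum at the reactant end of the path at ωB97M-V/def2-TZVP//B3LYP-D3(BJ)/def2-SVP in the gas phase. For the reaction it has a 60.7 kcal/mol reaction energy in electronic energy between the minima at the two ends of the path at ωB97M-V/def2-TZVP//B3LYP-D3(BJ)/def2-SVP in the gas phase. Set against B3LYP-D3(BJ)/def2-SVP, ωB97M-V/def2-TZVP//B3LYP-D3(BJ)/def2-SVP moves the barrier, counted from the minimum at the reactant end of the path, by 0.5 kcal/mol, which counts as about the same, both in electronic energy in the gas phase.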